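Which groups sit at the reacting atoms? In one molecule a ring carbon carries a chain of two oxygens; in the other a sulfur carries a hydrogen and a benzyl group. The step as drawn is `C1C[C:9](=[O+:8][O-:2])C1.Brc1ccc(C[SH:7])cc1>>Brc1ccc(C[S:7][C:9]2([O:8][OH:2])CCC2)cc1`. As drawn, from left to right, this step is an addition of the S-H bond of a single thiol molecule across a carbonyl oxide, computed in the gas phase.

What is the first reactant? The molecule `[O-:2][O+:8]=[C:9]1CCC1` is built on a ring of four carbon atoms. Its ring carbon C9 is double-bonded to O8, and O8 is bonded to O2. O8 bears a formal positive charge and O2 a formal negative one, so the molecule is neutral overall. No hydrogen stands on C9.

What is the second reactant? The molecule `[SH:7]Cc1ccc(Br)cc1` is a benzene ring with a bromine atom and, para to it, a methylene group bearing S7. S7 carries H7, the one hydrogen in either reactant that sits on an atom other than carbon.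

What stands on the right of the arrow? One molecule, `[OH:2][O:8][C:9]1([S:7]Cc2ccc(Br)cc2)CCC1`, with no formal charge on any atom. C9 bears both the benzyl sulfur S7 and O8, and the oxygen chain ends in O2 with the former H7 on it.

Which bonds change? Two bonds are new on the product side: C9-S7, which joins the two molecules, and O2-H7. One bond is gone: S7-H7. C9-O8 drops to a single bond.

The level is B3LYP-D3(BJ)/def2-SVP in the gas phase, for geometries and harmonic frequencies too; throughout this class two molecules become one; each reaction energy is the difference between the separate, relaxed molecules of the two sides: what the product side has, less what the reactant side has; 298.15 K, every species an ideal gas at 1 atm; the entropy term means minus the temperature times the entropy of the product side less that of the reactant side, so lost entropy shows as a plus. For this step the calculation gives a reaction energy of -50.4 kcal/mol in electronic energy and of -32.0 kcal/mol in free energy: its correction is +18.4 kcal/mol. By itself the entropy term is +14.3 kcal/mol: of two molecules' translation and rotation only one molecule's is left in the product; beside the entropy term stands +4.1 kcal/mol of zero-point energy and thermal enthalpy. For the 30,148 computed steps of whatever class in which two molecules become one, the largest with 28 non-hydrogen atoms, the corrections have +18.1 kcal/mol as their median, and four in five of them lie from +16.0 kcal/mol to +19.8 kcal/mol; so the rule by the count of molecules reads, for a step of no known class: its electronic reaction energy plus 18.1 kcal/mol, with 2.1 kcal/mol as the margin. The margin is too narrow for some kinds of joining, though, whose correction is only about 15 kcal/mol. Within the class, over 92 counted steps, the correction has its median at +17.8 kcal/mol; +17.0 kcal/mol to +19.1 kcal/mol holds four of five; this step lies inside that range. The reaction energy in free energy of a further step of this class is estimated as its electronic reaction energy plus 17.8 kcal/mol, the margin being 1.3 kcal/mol, that range's farthest reach from its median, which covers at least four in five of the counted steps; a margin here is on the correction alone, not on the reaction energy's own accuracy. On this step, by the count of molecules alone, -50.4 kcal/mol plus 18.1 kcal/mol gives -32.3 kcal/mol, which lies 0.3 kcal/mol from the computed -32.0 kcal/mol: inside the count's margin of 2.1 kcal/mol. Worked with the class's median, -50.4 kcal/mol plus 17.8 kcal/mol comes to -32.6 kcal/mol, which lies 0.6 kcal/mol from the computed -32.0 kcal/mol, inside the class's margin of 1.3 kcal/mol; the nearer estimate is the one by the count of molecules.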